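The starting material, `[SiH3][C@H]1C=CC=C1C1CC1`, is a five-membered carbon ring with two double bonds and a cyclopropyl group attached. With labels it reads `C1CC1[C:1]1=[CH:8][CH:9]=[CH:4][C@@H:2]1[SiH3:7]`. The silyl group is on C2, the one ring carbon with no double bond, and C2 also carries a hydrogen. C2 has two ring neighbours. C4 carries only a hydrogen, and C1 carries the cyclopropyl group. C1 is double-bonded to C8, C4 is double-bonded to C9, and a single bond joins C8 and C9.

Silicon can move from C2 to either neighbour, and that is the fork. Path 2 sends it to the substituted carbon: `C1CC1[C:1]1=[CH:8][CH:9]=[CH:4][C@@H:2]1[SiH3:7]>>C1CC1[C@:1]1([SiH3:7])[CH:2]=[CH:4][CH:9]=[CH:8]1`. Here Si7-C2 breaks and Si7-C1 forms. C2-C4 and C8-C9 each rise to a double bond, while C1-C8 and C9-C4 each drop to a single bond. C1 ends up holding both the silyl group and the cyclopropyl group. Path 1 sends silicon to the unsubstituted carbon: `C1CC1[C:1]1=[CH:8][CH:9]=[CH:4][C@H:2]1[SiH3:7]>>C1CC1[C:1]1=[CH:2][C@H:4]([SiH3:7])[CH:9]=[CH:8]1`. Here Si7-C2 breaks and Si7-C4 forms. C2-C1 and C9-C8 each rise to a double bond, while C4-C9 and C8-C1 each drop to a single bond. The cyclopropyl group stays on a double-bonded carbon. The reactants drawn for the two paths are mirror images, but either enantiomer can take either path.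

From the structures one would expect a receiving carbon with a substituent to be the poorer place for silicon to land. The forecaster reasoned that silicon with its three hydrogens would have to approach a carbon already flanked by a cyclopropyl ring. It thought that the transition state of path 2 would already feel part of the burden of a product carbon holding both groups. The forecaster argued that a mild donor would do nothing to help a slightly negative ring framework. It also reasoned that the cyclopropyl group would lose its conjugation with the diene on path 2 and would keep it on path 1. The forecaster expected that path 1 would have the lower barrier.

Energies are given in electronic energy at ωB97M-V/def2-TZVP//B3LYP-D3(BJ)/def2-SVP in the gas phase, unless something else is named, and a barrier is counted from the reactant at its lowest located minimum. The blind forecast that path 1 would have the lower barrier does not hold: the barrier in electronic energy above the reactant at its lowest located minimum at ωB97M-V/def2-TZVP//B3LYP-D3(BJ)/def2-SVP in the gas phase on path 1, 13.3 kcal/mol, and that on path 2, 13.5 kcal/mol, are about the same.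

Now for the transition states themselves. Path 2 shows Si7-C1 at 2.16 Å and Si7-C2 at 2.16 Å at the transition state of path 2, and path 1 shows Si7-C4 at 2.13 Å and Si7-C2 at 2.15 Å at the transition state of path 1. By bond order is meant the Wiberg bond order in the IAO basis, at B3LYP-D3(BJ)/def2-SVP. Si7-C1 has made 51% of its change in bond order at the transition state of path 2, and Si7-C4 has made 51% of its change in bond order at the transition state of path 1. The two paths are about the same in the Si7-C2 distance and the share of its change in bond order that Si7-C2 has made, all at the transition state. The transition state is central in both paths. What differs is the receiving carbon: C1 with its cyclopropyl group on path 2, C4 with its hydrogen on path 1.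

Setting the two barriers side by side, the barrier in electronic energy above the reactant at its lowest located minimum at ωB97M-V/def2-TZVP//B3LYP-D3(BJ)/def2-SVP in the gas phase of path 2 and that of path 1 lie 0.2 kcal/mol apart, which counts as about the same. Path 1 and path 2 lie too close to name a winner. Next comes the second pair of barriers: the barrier in electronic energy above the reactant at its lowest located minimum at B3LYP-D3(BJ)/def2-SVP in the gas phase on path 1, 14.7 kcal/mol, and that on path 2, 15.3 kcal/mol, are about the same. Last come the products, `[SiH3]C1(C2CC2)C=CC=C1` and `[SiH3][C@@H]1C=CC(C2CC2)=C1`: the reaction energy in electronic energy between the separate, relaxed molecules of the two sides at ωB97M-V/def2-TZVP//B3LYP-D3(BJ)/def2-SVP in the gas phase on path 2, 3.7 kcal/mol, is higher than that on path 1, 0.4 kcal/mol.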